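`CNC[C:6](C)(N)[CH2:5][NH2:8]`

Start with the two carbons at the centre of this molecule. C6 carries a methyl group, an amino group and a methylene that leads on to a methylamino group. Its neighbour C5 is a methylene carbon: it bears the amino nitrogen N8 and two hydrogens, one of them H5.

Here is the step as drawn: `CNC[C:6](C)(N)[CH2:5][NH2:8]>>[NH2+:8]=[CH-:5].CNC[CH:6](C)N`. What has to change? C6-C5 breaks, C5-H5 breaks, C6-H5 forms as a new bond, and C5-N8 rises to a double bond. Look at the small fragment on the right: it carries a formal positive charge on N8 and a formal negative charge on C5. The rest of the molecule stays as it was, with the former H5 now on C6.

The saddle point and the minima on both sides were optimised at B3LYP-D3(BJ)/def2-SVP, in the gas phase. At that saddle point, three of the four named atoms form a ring, and a bond that changes lies outside it. Every other level you meet today is a single point on those same geometries. So what is open? How high is the barrier at each level, and how large is each shift?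

Let us fix the convention: unless something else is named, an energy here is an electronic energy at B3LYP-D3(BJ)/def2-SVP in the gas phase, and a barrier is counted from the minimum at the reactant end of the path.

What does the climb cost? The calculation finds a 74.5 kcal/mol barrier in electronic energy above the minimum at the reactant end of the path at B3LYP-D3(BJ)/def2-SVP in the gas phase. Next comes a 74.1 kcal/mol barrier in electronic energy above the minimum at the reactant end of the path at B3LYP/def2-SVP//B3LYP-D3(BJ)/def2-SVP in the gas phase. The last entry is an 82.5 kcal/mol barrier in electronic energy above the minimum at the reactant end of the path at ωB97M-V/def2-TZVP//B3LYP-D3(BJ)/def2-SVP in the gas phase.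

Now the two ends of the path. You start with a reaction energy of 49.5 kcal/mol in electronic energy between the minima at the two ends of the path at B3LYP-D3(BJ)/def2-SVP in the gas phase. Beside it stands a reaction energy of 47.1 kcal/mol in electronic energy between the minima at the two ends of the path at B3LYP/def2-SVP//B3LYP-D3(BJ)/def2-SVP in the gas phase. The last entry here is a reaction energy of 50.7 kcal/mol in electronic energy between the minima at the two ends of the path at ωB97M-V/def2-TZVP//B3LYP-D3(BJ)/def2-SVP in the gas phase.

What, then, does the dispersion term do to the barrier? At B3LYP-D3(BJ)/def2-SVP, in electronic energy, the D3(BJ) dispersion term moves the barrier, counted from the minimum at the reactant end of the path, by 0.4 kcal/mol, which counts as about the same. And the remaining shift, to the last of the three levels? In electronic energy in the gas phase, the change from B3LYP-D3(BJ)/def2-SVP to ωB97M-V/def2-TZVP//B3LYP-D3(BJ)/def2-SVP raises the barrier, counted from the minimum at the reactant end of the path, by 8.1 kcal/mol.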